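The case begins with `C[C@@H]1C(O)=C(N)[C@H]1N`, which as drawn is a cyclobutene: a four-membered carbon ring with one double bond in it and a substituent on every ring carbon. With labels it reads `C[C@@H:8]1[C:6](O)=[C:2]([NH2:7])[C@H:3]1N`. Going round the ring, C8 carries a methyl group and a hydrogen, C6 a hydroxyl group, C2 the amino group whose nitrogen is N7, and C3 the other amino group and a hydrogen. The double bond joins C6 and C2. C8 and C3 are the two saturated ring carbons, both drawn as stereocentres, and their bond to each other completes the ring.

Which of several like atoms carries a label into the next step is our convention, no finding; otherwise an atom keeps its label throughout. From the first structure to the last, by the labels: C6-C3 is there at the end and was not at the start; C3-C8 and C6-C2 were there at the start and are not at the end.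

Which of these changes belongs to which step? What molecule stands between the two steps, and how high does each saddle point lie? Each step is treated here as three pictures set side by side: its reactant, its saddle point and its product.

In step 1 C3-C8 breaks. This is the bond between the two saturated ring carbons, so the ring opens and an open skeleton of four carbons is left, with the methyl group at one terminus. The product is `C/C=C(O)\C(N)=C/N`, with labels `C/[CH:8]=[C:6](O)\[C:2](=[CH:3]/N)[NH2:7]`. Read against the reactant, the drawn bonds of the former ring have all changed character: C6-C8 rises to a double bond, C6-C2 drops to a single bond, and C2-C3 rises to a double bond. The molecule is a diene whose two double bonds are joined by the single bond between C6 and C2. The methyl group stands on C8, the hydroxyl group on C6, N7 on C2 and the other amino group on C3. There are no stereocentres in this drawing, and both double bonds carry geometry marks.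

A barrier counts from the molecule before its step, optimised on its own; all energies are electronic energies, without zero-point or thermal corrections, at B3LYP-D3/TZVP in the gas phase. The RGD1 data set reports no path followed from any of these saddle points at a DFT level: it tied each to its reaction by a trained classifier; the energies, at B3LYP-D3/TZVP, are the set's; the bond orders and charges, at B3LYP-D3(BJ)/def2-SVP on its geometries, are ours. The data set lists steps 1 and 2 in the opposite direction: there the side told here as the reactant is listed as the product, and the barrier told here is counted from the data set's own energies of the saddle point and of that side.

For the ring opening the computed result is a barrier of 35.5 kcal/mol for step 1. It comes with a reaction energy of -9.1 kcal/mol for step 1. At the saddle point the reacting atoms form a ring of four atoms, and the question is how much of each bond is present in that one picture. A word on terms: by bond order is meant the Wiberg bond order in the IAO basis, by charge the IAO charge, at B3LYP-D3(BJ)/def2-SVP on the data set's geometries. The optimised saddle point has C3-C8 at 2.32 Å at the saddle point of step 1 and a C3-C8 bond order of 0.47. Around the other three sides of the ring the calculation finds a C6-C8 bond order of 1.27, a C6-C2 bond order of 1.46 and a C2-C3 bond order of 1.20.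

With the diene reached, its two directions can be set side by side: from the product of step 1 the way back is lower than the way on: 44.6 kcal/mol back over step 1's saddle point, 56.4 kcal/mol on over step 2's.

In the second step the diene is the reactant. In step 2 C6-C3 forms and C6-C2 breaks. As drawn, C6, with its hydroxyl group and its double bond to C8, is detached from C2 and attached to the neighbouring carbon C3. This gives `C/C=C(/O)C(N)[C-]=[NH2+]`, with labels `C/[CH:8]=[C:6](/O)[CH:3](N)[C-:2]=[NH2+:7]`. In it C3 is a saturated carbon bonded to C6, to C2, to its amino group and to a hydrogen. C2 has two neighbours, C3 and N7, and is drawn with a formal negative charge, while N7 bears the formal positive charge. In the drawings C2-C3 drops to a single bond and C2-N7 rises to a double bond. The molecule has no ring, and the carbon that held the hydroxyl-bearing group in the reactant has become the terminus of the skeleton.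

At the saddle point three of the four reacting atoms, C6, C2 and C3, form a ring, and the bond to N7 lies outside it. How far does C6 stand from each of its two partners there? The optimised structure has 1.69 Å for C6-C2 and 1.76 Å for C6-C3 at the saddle point of step 2. To these lengths belong a C6-C2 bond order of 0.63 and a C6-C3 bond order of 0.56. The two remaining bonds show a C2-N7 bond order of 1.26 and a C2-C3 bond order of 1.19. The climb comes out as a barrier of 56.4 kcal/mol for step 2. Beside it stands a reaction energy of 28.9 kcal/mol for step 2. For the way back the computed value is a reverse barrier of 27.6 kcal/mol for step 2.

Each step is an entry of its own in the data set; we have joined them: one entry's product is the next entry's reactant, and its energies in the two entries agree within 0.05 kcal/mol. Whether a molecule would take this road, the numbers do not say.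

How is a height on the common scale of the two steps made? The product of step 1 lies 9.1 kcal/mol below the starting molecule; step 2's barrier is 56.4 kcal/mol; so its saddle point lies 47.3 kcal/mol above the starting molecule. Which point stands at the top? The highest point of this chain is the saddle point of step 2, 47.3 kcal/mol above the starting molecule. On the closing structure: this chain ends 19.8 kcal/mol above the starting molecule. On the two barriers set side by side: step 2 has the largest barrier, 56.4 kcal/mol, which is also the largest rise to any later saddle point: judged by electronic energy, it is the slowest step of this chain.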